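My notes quote several barriers for one saddle point, so which of them is the barrier?

Let us begin with the bonds themselves. In `Brc1ccc([C:8]#[N+:7][CH2-:3])cc1.CCC[C:2]#[N:4]>>CCC[C:2]1=[N:4][CH2:3][N:7]=[C:8]1c1ccc(Br)cc1` the two bonds to make are C8-C2 and C3-N4, and no bond is drawn as breaking. C3 is the methylene end with a formal negative charge, attached to N7, which has a formal positive charge. C8 carries the bromophenyl ring, and C2 carries the propyl chain. C2-N4 is a triple bond on the left and a double bond on the right, and so is N7-C8. The product has a ring of five atoms.

The step drawn here, read from left to right, is a 1,3-dipolar cycloaddition of a nitrile ylide to a cyano group.

Your question now splits into three smaller ones. Does the count start at the separated molecules or at the complex they form? How far does the number move when the method changes while the geometries stay put? And how far does it move when a continuum solvent surrounds the structures?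

Before any number, we need the convention: unless something else is named, barriers are counted from the separated molecules and given in electronic energy, in the gas phase, at ωB97M-V/def2-TZVP//B3LYP-D3(BJ)/def2-SVP. On that convention the calculation gives a barrier that comes to 8.7 kcal/mol in electronic energy above the separated molecules at ωB97M-V/def2-TZVP//B3LYP-D3(BJ)/def2-SVP in the gas phase.

Now the starting point. Two partners can also be counted from the minimum they form on approach, the complex. The same saddle point then comes out with a barrier that comes to 15.5 kcal/mol in electronic energy above the complex of the two partners at ωB97M-V/def2-TZVP//B3LYP-D3(BJ)/def2-SVP in the gas phase. The distance between the two zeros is a number of its own. Counted from the complex of the two partners the barrier in electronic energy at B3LYP-D3(BJ)/def2-SVP in the gas phase is 8.3 kcal/mol higher than counted from the separated molecules. One caution: in a basis of this size each partner borrows the other's basis functions once the two are close, which lowers the complex and the transition state by a few kcal/mol against the separated molecules (basis-set superposition).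

Next we change the method and leave the structures alone. With the saddle point and the minima on both sides kept as optimised at B3LYP-D3(BJ)/def2-SVP, the barrier in electronic energy above the separated molecules in the gas phase comes to 5.8 kcal/mol at B3LYP-D3(BJ)/def2-SVP, 7.0 kcal/mol at M06-2X/6-31G(d), 4.9 kcal/mol at PBE0-D3(BJ)/def2-SVP, 8.1 kcal/mol at ωB97X-D/def2-SVP and 8.7 kcal/mol at ωB97M-V/def2-TZVP. Each of three of these levels can also be read against one reference. First, with B3LYP-D3(BJ)/def2-SVP as the reference, M06-2X/6-31G(d)//B3LYP-D3(BJ)/def2-SVP gives a barrier, counted from the separated molecules, that is 1.2 kcal/mol higher, in electronic energy in the gas phase. Then, with B3LYP-D3(BJ)/def2-SVP as the reference, PBE0-D3(BJ)/def2-SVP//B3LYP-D3(BJ)/def2-SVP moves the barrier, counted from the separated molecules, by no more than 0.9 kcal/mol, in electronic energy in the gas phase: the two values count as about the same. Finally, with B3LYP-D3(BJ)/def2-SVP as the reference, ωB97X-D/def2-SVP//B3LYP-D3(BJ)/def2-SVP gives a barrier, counted from the separated molecules, that is 2.3 kcal/mol higher, in electronic energy in the gas phase.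

The last thing varied here is the surrounding continuum, with two solvents and two models. Toluene comes first: the barrier, counted from the separated molecules, rises by 1.4 kcal/mol on the way from the gas phase into a conductor-like polarizable continuum model of toluene, at B3LYP-D3(BJ)/def2-SVP, in electronic energy, and the barrier, counted from the separated molecules, rises by 1.9 kcal/mol on the way from the gas phase into the SMD (solvation model based on density) continuum model of toluene, at B3LYP-D3(BJ)/def2-SVP, in electronic energy. Acetonitrile comes next: the barrier, counted from the separated molecules, rises by 2.6 kcal/mol on the way from the gas phase into a conductor-like polarizable continuum model of acetonitrile, at B3LYP-D3(BJ)/def2-SVP, in electronic energy, and the barrier, counted from the separated molecules, rises by 2.8 kcal/mol on the way from the gas phase into the SMD (solvation model based on density) continuum model of acetonitrile, at B3LYP-D3(BJ)/def2-SVP, in electronic energy.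

And where does the step lead? The step has a -51.3 kcal/mol reaction energy in electronic energy between the minima at the two ends of the path at B3LYP-D3(BJ)/def2-SVP in the gas phase. The same path shows a -55.3 kcal/mol reaction energy in electronic energy between the minima at the two ends of the path at ωB97M-V/def2-TZVP//B3LYP-D3(BJ)/def2-SVP in the gas phase.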